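Student: What happens along the path of `[N-:4]=[N+:5]=[O:8].COC(=O)c1ccc([C:1]#[CH:9])cc1>>COC(=O)c1ccc(-[c:1]2[o:8][n:5][n:4][cH:9]2)cc1`, and how high is the barrier?

Tutor: O8-C1 and N4-C9 are the two bonds that have to be made, and as drawn no bond has to be broken outright. O8 and N4 are the two ends of the chain in `[N-:4]=[N+:5]=[O:8]`, with N5 in the middle of it. C1 and C9 are the two carbons of the triple bond in `[CH:9]#[C:1]c1ccc(C(=O)OC)cc1`. C1 carries the benzene ring, and C9 carries the terminal hydrogen. The ester group stands at the opposite corner of that benzene ring from C1. Read around the drawn product `COC(=O)c1ccc(-[c:1]2[cH:9][n:4][n:5][o:8]2)cc1` and you meet a five-membered ring with one oxygen, two nitrogens and two carbons. The benzene ring is attached to that new ring through C1, next to the oxygen, and the hydrogen stays on C9, next to a nitrogen. O8-N5, N5-N4 and C1-C9 are all still present in that ring.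

As drawn, from left to right, this step is a 1,3-dipolar cycloaddition of nitrous oxide to an alkyne.

The drawing alone leaves three things open: where the transition state lies, how high it stands, and whether the two new bonds change together. Two conventions come in here, and then we can walk along the path from the reactant end. By bond order is meant the Wiberg bond order in the IAO basis, by charge the IAO charge. The setting, unless another is named: electronic energy, B3LYP-D3(BJ)/def2-SVP, the gas phase, with a barrier measured from the complex of the two partners.

Two pairs of atoms must join. Keep your eye on O8 with C1 and on N4 with C9. 2% into the stretch of the path in which the bonds change, the electronic energy at B3LYP-D3(BJ)/def2-SVP in the gas phase stands at 17.4 kcal/mol above the complex of the two partners; O8-C1 is 2.46 Å long (bond order 0.06), N4-C9 is 2.35 Å long (0.08).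

The next thing to ask concerns the top of the climb. Where on this path does the transition state lie? The transition state is reached at 31% of the stretch of the path in which the bonds change. And how high is it? The climb comes out as a barrier of 27.2 kcal/mol at B3LYP-D3(BJ)/def2-SVP in the gas phase, in electronic energy, above the complex of the two partners. Beside it stands a barrier of 31.5 kcal/mol at ωB97M-V/def2-TZVP//B3LYP-D3(BJ)/def2-SVP in the gas phase, in electronic energy, above the complex of the two partners.

How far have the forming bonds come there, as a pair? At the transition state the two forming bonds stand, on average, at 26% of their change in bond order; under 40% counts as early and over 60% as late, so it is early; the per cent of the stretch measures something else, the place on the way.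

Now set the two new bonds against each other. Do O8-C1 and N4-C9 change together, or one after the other? Along the path O8-C1 lags behind N4-C9. In numbers, N4-C9 is half changed at 44% of the stretch of the path in which the bonds change, while O8-C1 is half changed at 61% of that stretch. The path runs in one stage.

Come back to O8 and C1, and to N4 and C9. 77% into the stretch of the path in which the bonds change, the electronic energy at B3LYP-D3(BJ)/def2-SVP in the gas phase stands at 8.1 kcal/mol below the complex of the two partners; O8-C1 is 1.75 Å long (bond order 0.79), N4-C9 is 1.46 Å long (1.10). At 77% of that stretch the path is not yet at its end: the energy there lies 33.7 kcal/mol above the minimum at the product end of the path. For the whole step, the calculation gives a reaction energy of -41.8 kcal/mol at B3LYP-D3(BJ)/def2-SVP in the gas phase, in electronic energy, between the minima at the two ends of the path.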